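Which bonds have to be made and broken to get across `c1ccc([C:1]2=[CH:7]CC[CH:9]=[CH:4]2)cc1.N#C[C:5]#[CH:8]>>N#C[C:5]1=[CH:8][C@@H:9]2CC[C@H:7]1[C:1](c1ccccc1)=[CH:4]2`? Two bonds form, C9-C8 and C7-C5, and no bond breaks outright.

The step drawn here, read from left to right, is a Diels-Alder reaction with an alkyne as the dienophile.

What are the two molecules on the left? `[CH:9]1=[CH:4][C:1](c2ccccc2)=[CH:7]CC1` is a six-membered carbon ring with a phenyl group on C1. Its double bonds are C1-C7 and C9-C4, joined through the single bond C4-C1, and the two remaining ring atoms are methylene groups that link C7 to C9. `[CH:8]#[C:5]C#N` is an alkyne with the triple bond C8-C5: C5 bears a cyano group and C8 bears a hydrogen.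

What stands on the right? `N#C[C:5]1=[CH:8][C@H:9]2[CH:4]=[C:1](c3ccccc3)[C@@H:7]1CC2` is a single bicyclic molecule. C7 and C9 are its two ring-junction carbons, each with one hydrogen, and three bridges of two atoms run between them: C5 and C8, C1 and C4, and the two methylene groups.

What sits at the reacting atoms in the product? C7 is bonded to both C5 and C1, which places the cyano-bearing carbon and the phenyl-bearing carbon on the same ring junction. C9 is bonded to C8 and C4, the two carbons that carry hydrogen.

What happens to the bonds already present? C1-C7 drops to a single bond, and C9-C4 drops to a single bond. C4-C1 rises to a double bond. C8-C5 is a triple bond on the left and a double bond on the right.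

By reaction energy is meant the difference between the separate, relaxed molecules of the two sides; electronic energies in the gas phase are used throughout; the two levels differ in how the energy is computed, not in the structures: the geometries are those of B3LYP-D3(BJ)/def2-SVP.

At B3LYP-D3(BJ)/def2-SVP this step's reaction energy is -56.5 kcal/mol; at B3LYP-D3(BJ)/def2-TZVP it is -50.4 kcal/mol: the reaction energy shifts by +6.1 kcal/mol.

In this class, with 121 steps counted, the shift has its median at +5.7 kcal/mol; +4.9 kcal/mol to +8.3 kcal/mol holds eight of ten; among those counted, this step lies inside that span.

On a further step of the class, the reaction energy at B3LYP-D3(BJ)/def2-TZVP is estimated as the one at B3LYP-D3(BJ)/def2-SVP plus 5.7 kcal/mol, with a margin of 2.6 kcal/mol, as far as that span reaches from the median; the margin tells how well the one level can stand in for the other in this class, not how accurate either is.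

Applied to this step, the rule turns -56.5 kcal/mol into -50.8 kcal/mol (plus 5.7 kcal/mol), against -50.4 kcal/mol at B3LYP-D3(BJ)/def2-TZVP; the difference, 0.4 kcal/mol, is inside the margin.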